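Look at what sits on the reacting atoms in `[CH2:8]=[S+:1][O-:9].CC(C)(C)C(=O)[CH:6]=[CH2:4]>>CC(C)(C)C(=O)[C@H:6]1[CH2:8][S:1][O:9][CH2:4]1`. On the left stands `[CH2:8]=[S+:1][O-:9]`, a chain of three heavy atoms: C8 is a methylene end with two hydrogens, double-bonded to S1, and S1 carries a formal positive charge and a single bond to O9, which carries a formal negative charge. And its partner, `CC(C)(C)C(=O)[CH:6]=[CH2:4]`? C4 is a bare methylene end with two hydrogens, double-bonded to C6. C6 holds one hydrogen and the carbonyl carbon of a ketone, and that carbonyl carbon in turn bears a tert-butyl group. As drawn, from left to right, this step is a 1,3-dipolar cycloaddition of a sulfine (a thiocarbonyl oxide) to an alkene.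

Which bonds have to change? Two bonds form, each joining one molecule to the other: C8-C6 links the methylene end of the sulfine to the alkene carbon that bears the ketone group, and O9-C4 links the oxygen to the methylene end of the alkene. C8-S1 drops to a single bond, and C6-C4 drops to a single bond. S1-O9 is drawn single on both sides, and the formal charges on S1 and O9 are gone from the drawn product. What is new in that product? A five-membered ring of C6, C8, S1, O9 and C4, with sulfur and oxygen as neighbours, and C6 is now a stereocentre that bears its hydrogen and the ketone group outside the ring. At the transition state the reacting atoms form a ring of five atoms, and the shape is endo, with the ketone's carbonyl group s-cis to the reacting C6-C4 double bond.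

Barriers from the separated molecules, in electronic energy, in the gas phase, on geometries optimised at B3LYP-D3(BJ)/def2-SVP. This step's barrier is 4.6 kcal/mol at B3LYP-D3(BJ)/def2-SVP and 15.7 kcal/mol at ωB97M-V/def2-TZVP: it moves by +11.1 kcal/mol. The class's own record, 423 steps computed alike: a median move of +11.7 kcal/mol, eight of ten from +10.7 kcal/mol to +12.6 kcal/mol: this step lies inside that span. Add the class's median to a barrier at B3LYP-D3(BJ)/def2-SVP: in eight of ten or more of these steps the sum lay within 1.0 kcal/mol of the barrier at ωB97M-V/def2-TZVP; on a next step of the class allow for as much. For this step too the sum came within the allowance: 16.3 kcal/mol, 0.6 kcal/mol from its barrier at ωB97M-V/def2-TZVP.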